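What barrier and what transition state belong to the step `C=[C:1](C)/[C:4](CC)=[CH:7]\[O:6]C>>C=[C:1](C)[O:6]C.CC[C:4]#[CH:7]`?

The forecaster saw the structures, the bonds that change, the level and the medium. It saw no number of the calculation. The structures show this much. C1 carries a methylene end and a methyl group and is bonded to C4. C4 carries an ethyl group and a double bond to C7, and C7 carries O6, the oxygen of a methoxy group. Reading the two sides against each other, C1-O6 forms, C4-C1 breaks and C7-O6 breaks, so the oxygen passes from C7 to C1. C4-C7 is double in `C=[C:1](C)/[C:4](=[CH:7]\[O:6]C)CC` and triple in `[CH:7]#[C:4]CC`, and `C=[C:1](C)[O:6]C` holds C1 with the methoxy group. The reacting atoms C1, C4, C7 and O6 form a ring of four atoms at the transition state.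

The forecaster reasoned that an exchange of this kind through a planar four-center array would be electronically disfavored on a suprafacial course. It reasoned that the carbons of the forming alkyne would have to stay nearly linear. It concluded that the geometry could not easily twist to the allowed alternative. The forecaster expected a barrier above the range of ordinary pericyclic shifts on those grounds. The forecaster thought that the reactant would enjoy conjugation between its two carbon-carbon double bonds. It thought that the oxygen lone pair would donate into the C4-C7 bond. The forecaster judged the second pi bond of a terminal alkyne to be a weak one. It concluded that the step would be clearly endothermic. It inferred a late transition state resembling the products from that. A late transition state should have C4-C1 stretched substantially toward cleavage. C1-O6 should already be fairly short.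

Now to the calculation. Unless something else is named, an energy here is an electronic energy at B3LYP-D3(BJ)/def2-SVP in the gas phase, and a barrier is counted from the minimum at the reactant end of the path. The calculation assigns the step a reaction energy of 32.7 kcal/mol in electronic energy between the minima at the two ends of the path at B3LYP-D3(BJ)/def2-SVP in the gas phase. The climb to the saddle point comes out as a barrier of 98.8 kcal/mol in electronic energy above the minimum at the reactant end of the path at B3LYP-D3(BJ)/def2-SVP in the gas phase. The blind forecast of 62.0 kcal/mol for the barrier in electronic energy above the minimum at the reactant end of the path at B3LYP-D3(BJ)/def2-SVP in the gas phase was 36.8 kcal/mol too low.

The geometry comes next, bond by bond. On the product side stands C1-O6 measuring 1.37 Å at the product end of the path, and the saddle point has C1-O6 measuring 1.58 Å at the transition state. On that distance, the forecast of 1.95 Å for C1-O6 was 0.37 Å too long. The single bond between the two fragments starts from C4-C1 measuring 1.49 Å at the reactant end of the path and reaches C4-C1 measuring 1.68 Å at the transition state. The forecast of 2.15 Å for C4-C1 was 0.47 Å too long. The remaining bond that breaks runs from C7-O6 measuring 1.35 Å at the reactant end of the path to C7-O6 measuring 1.90 Å at the transition state.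

The motion across the saddle point is the next question. The optimised structure has a single imaginary frequency of 545i cm-1, and the path has a single stage. In that mode, of the stretching of the three forming and breaking bonds in the imaginary mode, C7-O6 makes up 51%. For the other two bonds, of the stretching of the three forming and breaking bonds in the imaginary mode, C1-O6 makes up 28%. Likewise, of the stretching of the three forming and breaking bonds in the imaginary mode, C4-C1 makes up 21%.

Charges and bond orders are the next question. By bond order is meant the Wiberg bond order in the IAO basis, by charge the IAO charge. The reactant end has C1 with a charge of 0.03 e at the reactant end of the path, and the saddle point has C1 with a charge of 0.21 e at the transition state. For the oxygen the pair is O6 with a charge of -0.32 e at the reactant end of the path and O6 with a charge of -0.33 e at the transition state. The optimised saddle point carries a C1-O6 bond order of 0.70, a C4-C1 bond order of 0.70 and a C7-O6 bond order of 0.42. The carbon-carbon bond that ends up triple stands at a C4-C7 bond order of 2.09. The bond order of C7-O6 at the transition state, 0.42, is smaller than that of C4-C1, 0.70.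

How far has each bond come? C1-O6 stands at 67% of its change in bond order at the transition state, while C4-C1 stands at 32% of its change in bond order. C7-O6 stands at 61% of its change in bond order. At the transition state, C1-O6 is further along than C4-C1, and at the transition state, C4-C1 is less advanced than C7-O6. The three forming and breaking bonds have made 53% of their change in bond order on average at the transition state. On the position of the saddle point along the path, the blind forecast that the transition state would be late does not hold: the saddle point is central.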